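`C[C:8](C)=[N+:3]=[N-:6].C/[CH:5]=[N:2]/C`

Two methyl groups sit on the diazo carbon C8 of `C[C:8](C)=[N+:3]=[N-:6]`, with N3 and N6 in a row beyond it, N3 drawn with a plus charge and N6 with a minus charge. The partner is the imine `C/[CH:5]=[N:2]/C`: C5 bears a methyl group and one hydrogen, and N2 bears a methyl group. The product is `C[C:8]1(C)[N:3]=[N:6][N:2](C)[C@@H:5]1C`. The step drawn here, read from left to right, is a 1,3-dipolar cycloaddition of a diazo compound to an imine. Two bonds are new on the product side: C8-C5 forms between the diazo carbon and the imine carbon, and N6-N2 forms between the terminal diazo nitrogen and the imine nitrogen. No drawn bond breaks. C8-N3 drops to a single bond, and C5-N2 drops to a single bond. The product is a neutral ring of five atoms, C8, N3, N6, N2 and C5, with a double bond between N3 and N6. C5, bonded to C8, N2, a methyl group and a hydrogen, is a stereocentre, drawn with a defined configuration. Both levels are run on one set of geometries, from B3LYP-D3(BJ)/def2-SVP; the comparison is of electronic energies in the gas phase; reaction energies are differences between the separate, relaxed molecules of the two sides. This step's reaction energy reads -20.0 kcal/mol at B3LYP/def2-SVP and -28.3 kcal/mol at B3LYP-D3(BJ)/def2-SVP; that is a shift of -8.3 kcal/mol. For this class (68 counted steps), the median shift is -7.8 kcal/mol and eight of ten fall between -9.2 kcal/mol and -6.0 kcal/mol; this step, one of those counted, lies inside that span. For a further step of this class, the class's rule gives that step's reaction energy at B3LYP-D3(BJ)/def2-SVP as the one at B3LYP/def2-SVP less 7.8 kcal/mol, allowing 1.8 kcal/mol (how far that span reaches from its median); the margin tells how well the one level can stand in for the other in this class, not how accurate either is. On this step: -20.0 kcal/mol less 7.8 kcal/mol gives -27.8 kcal/mol; the value computed at B3LYP-D3(BJ)/def2-SVP is -28.3 kcal/mol, 0.5 kcal/mol away, inside the margin.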